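The reaction as drawn, `Fc1cccc(/[CH:8]=[CH:5]/[CH2:4][SiH3:7])c1>>Fc1cccc([C@H:8]([CH:5]=[CH2:4])[SiH3:7])c1`, places a silyl group on the methylene carbon C4 and a fluorophenyl ring on the alkene carbon C8, with C5 between them. The fluorine stands on the ring, meta to the chain, and as drawn no bond to it forms or breaks. As drawn, from left to right, this step is a 1,3-silyl shift of an allylsilane.

As drawn, Si7-C8 forms and Si7-C4 breaks, C5-C8 drops to a single bond, and C4-C5 rises to a double bond. The silyl group thus passes from one end of the three-carbon chain to the other. In the product C8 bears hydrogen, silicon, the ring and the vinyl group, four different substituents, so the product is chiral at that carbon as drawn.

Throughout, by bond order is meant the Wiberg bond order in the IAO basis, by charge the IAO charge, at B3LYP-D3(BJ)/def2-SVP. The structures alone leave several questions open. How far has each silicon-carbon bond come at the saddle point? Does one of them change in advance of the other? Where between reactant and product does that point lie, and what does the passage cost?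

The optimised transition state has Si7-C8 at 2.35 Å and Si7-C4 at 2.42 Å at the transition state. The two ends of the path carry Si7-C4 at 1.91 Å at the reactant end of the path and Si7-C8 at 1.92 Å at the product end of the path. In terms of progress, Si7-C4 stands at 79% of its change in bond order at the transition state, while Si7-C8 stands at 25% of its change in bond order. As for the sequence, along the path Si7-C4 changes before Si7-C8. Within the carbon chain, the saddle point carries C4-C5 with a bond order of 1.33 at the transition state and C5-C8 with a bond order of 1.21.

How is charge distributed as the silyl group travels? The value on the migrating atom runs from 0.63 e on Si7 at the reactant end of the path to 0.74 e on Si7 at the transition state. The receiving carbon runs from -0.15 e on C8 at the reactant end of the path to -0.27 e on C8 at the transition state, and the departing carbon from -0.51 e on C4 at the reactant end of the path to -0.41 e on C4 at the transition state.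

On position, this is a central transition state, and the two forming and breaking bonds have made 52% of their change in bond order on average at the transition state. The calculation also assigns a synchronicity of 0.49 at the transition state. The path has a single stage.

What remains is the energy of the passage. Here, unless something else is named, an energy here is an electronic energy at ωB97M-V/def2-TZVP on geometries from B3LYP-D3(BJ)/def2-SVP in the gas phase, and a barrier is counted from the minimum at the reactant end of the path. The calculation gives a barrier in electronic energy above the minimum at the reactant end of the path at ωB97M-V/def2-TZVP//B3LYP-D3(BJ)/def2-SVP in the gas phase that comes to 47.0 kcal/mol. Where does the step end? It closes with a reaction energy of 4.5 kcal/mol in electronic energy between the minima at the two ends of the path at ωB97M-V/def2-TZVP//B3LYP-D3(BJ)/def2-SVP in the gas phase.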